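The trifluoromethyl member: `C[C:8](Br)=[CH2:3].FC(F)(F)[C:2](=[O:6])[O:10][OH:9]>>C[C@@:8]1(Br)[CH2:3][O:9]1.FC(F)(F)[C:2]([OH:6])=[O:10]`

The methyl member: `C[C:8](Br)=[CH2:3].C[C:2](=[O:6])[O:10][OH:9]>>C[C@:8]1(Br)[CH2:3][O:9]1.C[C:2]([OH:6])=[O:10]`

Taken from left to right as drawn, the one reaction is an epoxidation of an alkene by a peracid (the Prilezhaev reaction) and so is the other.

Same in both: the alkene `[CH2:3]=[C:8](C)Br` stands on the left-hand side next to a peracid, and the right-hand side holds an epoxide and a carboxylic acid. The peracid is `[O:6]=[C:2]([O:10][OH:9])C(F)(F)F` for the trifluoromethyl member and `C[C:2](=[O:6])[O:10][OH:9]` for the methyl member. On the right-hand side the trifluoromethyl member has `C[C@@:8]1(Br)[CH2:3][O:9]1` and `[O:10]=[C:2]([OH:6])C(F)(F)F`, the methyl member `C[C@:8]1(Br)[CH2:3][O:9]1` and `C[C:2](=[O:10])[OH:6]`. The epoxides as drawn are mirror images, but the hand is arbitrary: each member's reaction gives both enantiomers. Bonds, the same for both members: the right-hand side has C3-O9, C8-O9 and H9-O6, which the left-hand side lacks, and O9-H9 and O9-O10 are gone. C3-C8 drops to a single bond, C2-O6 drops to a single bond, and O10-C2 rises to a double bond. The one group that differs is the one on C2: trifluoromethyl or methyl, as the members' names say. On the left-hand side it sits on C2, an atom whose bonds to O6 and O10 change, and O10 stands between C2 and O9, so C3 and C8 are further off. On the right-hand side it sits on C2 of the acid, and the epoxide holds neither C2 nor this group.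

Reactants and products keep their gas-phase structures, and the solvent model is applied to these in a single-point calculation; lower means more negative or less positive, and a lower member is named only where the two differ by more than 1.0 kcal/mol; either member's reaction energy is a difference between the separate, relaxed molecules of the two sides: right-hand side less left-hand side; neither the kind of energy nor the level changes: each number is an electronic reaction energy at B3LYP-D3(BJ)/def2-SVP.

In the gas phase, -51.9 kcal/mol is computed as the reaction energy of the trifluoromethyl member, -48.3 kcal/mol as that of the methyl member; the two differ by 3.6 kcal/mol, with the trifluoromethyl member the lower.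

In a conductor-like polarizable continuum model of toluene the reaction energy of the trifluoromethyl member is -53.9 kcal/mol and that of the methyl member -49.6 kcal/mol: a difference of 4.3 kcal/mol, and the trifluoromethyl member lies lower.

On paper, the methyl member's reaction forwards and the trifluoromethyl member's backwards add up to an exchange, whose energy is the methyl member's reaction energy less the trifluoromethyl member's.

On going from the gas phase to the conductor-like model of toluene the reaction energy of the trifluoromethyl member shifts by -2.0 kcal/mol, the one of the methyl member by -1.3 kcal/mol; the difference was +3.6 kcal/mol and becomes +4.3 kcal/mol: a change of 0.7 kcal/mol.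

For 570 pairs from 412 reactions of the class, one reaction energy shifts by 1.5 kcal/mol and a pair's difference by 0.2 kcal/mol (median sizes); in eight pairs out of ten the difference changes by 0.5 kcal/mol at most; 314 pairs can be ranked in the gas phase, and in the conductor-like model of toluene the ranking is unchanged in 302, reversed in none and lost, as too close, in 12; this pair is part of that count.

If a further pair from the class is to be judged, take the difference as it stands in the gas phase and use that value in the conductor-like model of toluene: eight pairs out of ten stay within 0.5 kcal/mol; the lower member stays the lower in 302 of 314 pairs that can be ranked; the 0.2 kcal/mol of a difference compares with 1.5 kcal/mol for a reaction energy on its own: at least double; the counts compare one setting with the other and give no verdict on the continuum model.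

For this pair the rule is off by 0.7 kcal/mol, a miss outside the 0.5 kcal/mol that covers eight pairs in ten; the trifluoromethyl member stays the lower member, in the gas phase and in the conductor-like model of toluene.

How often such an estimate holds was counted on some computed cases of the class; for further cases it may hold less often.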